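`CS[C:7](=[S:8])[O:4][c:9]1ccc(-c2ncco2)cc1`

Start with what the drawing can tell. C7 carries three things: a methylthio group, S8 by a double bond and O4 by a single bond. O4 in turn sits on C9, a carbon of a benzene ring, and the ring carbon para to C9 bears a five-membered ring holding one nitrogen and one oxygen. The step as drawn is `CS[C:7](=[S:8])[O:4][c:9]1ccc(-c2ncco2)cc1>>CS[C:7]([S:8][c:9]1ccc(-c2ncco2)cc1)=[O:4]`. As drawn, from left to right, this step is a 1,3 shift of an aryl group from oxygen to sulfur in O-aryl thiono compounds. What has to change at the reacting atoms? Comparing the two sides, C9-O4 breaks and C9-S8 forms. The two sides also show that O4-C7 rises to a double bond and C7-S8 drops to a single bond. The methylthio group stays on C7 throughout.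

A sceptic wants two things from here. How high is the saddle point on this path, and how far does that figure differ from level to level? The geometries come from one source: the saddle point and the minima on both sides were optimised at B3LYP-D3(BJ)/def2-SVP, and every other level named below is a single point on those geometries. Energies are given in electronic energy at B3LYP-D3(BJ)/def2-SVP in the gas phase and a barrier is counted from the reactant at its lowest located minimum, unless something else is named. On that footing the calculation gives a 39.5 kcal/mol barrier at B3LYP-D3(BJ)/def2-SVP in the gas phase, in electronic energy, above the reactant at its lowest located minimum. The second figure to keep in view is a -13.4 kcal/mol reaction energy at B3LYP-D3(BJ)/def2-SVP in the gas phase, in electronic energy, between the reactant and the product, each at its lowest located minimum.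

What happens when only the basis set is exchanged? The test case is B3LYP-D3(BJ)/6-31G(d). On those geometries it returns a 38.7 kcal/mol barrier at B3LYP-D3(BJ)/6-31G(d)//B3LYP-D3(BJ)/def2-SVP in the gas phase, in electronic energy, above the reactant at its lowest located minimum. Beside it stands a -13.1 kcal/mol reaction energy at B3LYP-D3(BJ)/6-31G(d)//B3LYP-D3(BJ)/def2-SVP in the gas phase, in electronic energy, between the reactant and the product, each at its lowest located minimum. Set against B3LYP-D3(BJ)/def2-SVP, B3LYP-D3(BJ)/6-31G(d)//B3LYP-D3(BJ)/def2-SVP moves the barrier, counted from the reactant at its lowest located minimum, by 0.8 kcal/mol: the two values count as about the same; both barriers are in electronic energy in the gas phase.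

And when the basis set stays and the functional is exchanged? One such case is PBE0-D3(BJ)/def2-SVP. Here the saddle point comes out with a 40.2 kcal/mol barrier at PBE0-D3(BJ)/def2-SVP//B3LYP-D3(BJ)/def2-SVP in the gas phase, in electronic energy, above the reactant at its lowest located minimum. The two ends are separated by a -13.5 kcal/mol reaction energy at PBE0-D3(BJ)/def2-SVP//B3LYP-D3(BJ)/def2-SVP in the gas phase, in electronic energy, between the reactant and the product, each at its lowest located minimum. Set against B3LYP-D3(BJ)/def2-SVP, PBE0-D3(BJ)/def2-SVP//B3LYP-D3(BJ)/def2-SVP moves the barrier, counted from the reactant at its lowest located minimum, by 0.7 kcal/mol: the two values count as about the same; both barriers are in electronic energy in the gas phase.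

Does a third functional on that basis set give a new answer? Take ωB97X-D/def2-SVP. On the same geometries it yields a 43.5 kcal/mol barrier at ωB97X-D/def2-SVP//B3LYP-D3(BJ)/def2-SVP in the gas phase, in electronic energy, above the reactant at its lowest located minimum. With it goes a -13.1 kcal/mol reaction energy at ωB97X-D/def2-SVP//B3LYP-D3(BJ)/def2-SVP in the gas phase, in electronic energy, between the reactant and the product, each at its lowest located minimum. Set against B3LYP-D3(BJ)/def2-SVP, ωB97X-D/def2-SVP//B3LYP-D3(BJ)/def2-SVP raises the barrier, counted from the reactant at its lowest located minimum, by 4.0 kcal/mol; both barriers are in electronic energy in the gas phase.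

Two levels remain, and they share one functional while their basis sets differ. What does each say? The first, M06-2X/6-31G(d), brings a 44.5 kcal/mol barrier at M06-2X/6-31G(d)//B3LYP-D3(BJ)/def2-SVP in the gas phase, in electronic energy, above the reactant at its lowest located minimum. Its counterpart for the whole step is a -11.6 kcal/mol reaction energy at M06-2X/6-31G(d)//B3LYP-D3(BJ)/def2-SVP in the gas phase, in electronic energy, between the reactant and the product, each at its lowest located minimum. Set against B3LYP-D3(BJ)/def2-SVP, M06-2X/6-31G(d)//B3LYP-D3(BJ)/def2-SVP raises the barrier, counted from the reactant at its lowest located minimum, by 5.0 kcal/mol; both barriers are in electronic energy in the gas phase. The second, M06-2X/6-311+G(d,p), brings a 42.6 kcal/mol barrier at M06-2X/6-311+G(d,p)//B3LYP-D3(BJ)/def2-SVP in the gas phase, in electronic energy, above the reactant at its lowest located minimum. For the whole step it has a -13.5 kcal/mol reaction energy at M06-2X/6-311+G(d,p)//B3LYP-D3(BJ)/def2-SVP in the gas phase, in electronic energy, between the reactant and the product, each at its lowest located minimum. Set against B3LYP-D3(BJ)/def2-SVP, M06-2X/6-311+G(d,p)//B3LYP-D3(BJ)/def2-SVP raises the barrier, counted from the reactant at its lowest located minimum, by 3.1 kcal/mol; both barriers are in electronic energy in the gas phase.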